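Start with the drawing of `O=[C:3]1[CH:1]=[C:6](c2ccccc2)[C@H:2]1Br` and ask what sits on the ring. It is a four-membered ring. Walk round it and you meet C3, C1, C6 and C2. C3 is a carbonyl carbon. C1 carries one hydrogen and is double-bonded to C6, and C6 carries the phenyl group. C2 is the saturated ring carbon: it holds bromine and a hydrogen, and it is bonded to both C3 and C6. The Z-alkene path starts from `O=[C:3]1[CH:1]=[C:6](c2ccccc2)[C@@H:2]1Br`, drawn with the opposite configuration at C2. The two drawings are mirror images, and either enantiomer can take either path, to the E-alkene or to the Z-alkene.

What has to change? C3-C2 breaks. C3-C1 rises to a double bond, C6-C2 rises to a double bond, and C1-C6 drops to a single bond. Both paths make these changes. The E-alkene path runs `O=[C:3]1[CH:1]=[C:6](c2ccccc2)[C@H:2]1Br>>O=[C:3]=[CH:1]/[C:6](c1ccccc1)=[CH:2]\Br`, and the Z-alkene path runs `O=[C:3]1[CH:1]=[C:6](c2ccccc2)[C@@H:2]1Br>>O=[C:3]=[CH:1]/[C:6](c1ccccc1)=[CH:2]/Br`. Where, then, is the fork? In both products C3 is the central carbon of a ketene, and C2 is an alkene carbon holding the bromine. The paths differ in the geometry of that alkene, E in `O=C=C/C(=C\Br)c1ccccc1` and Z in `O=C=C/C(=C/Br)c1ccccc1`.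

What should you expect from the structures alone? The forecaster pictured a conrotatory opening in which the bromine on C2 would swing toward the forming ketene unit or away from it. The forecaster reasoned that an inward swing would give the E-alkene and an outward swing the Z-alkene. It argued that bromine would act as a donor through its lone pairs. The forecaster thought that an inward lone pair would mix into an electron-rich inner edge of the opening ring and destabilize it. It reasoned that an outward bromine would avoid that region and could help the electron-poor ketene carbon. The forecaster also thought that an inward bromine would be pushed against the ketene fragment and, mistakenly, against the hydrogen on C1, which in fact points outward from the far corner of the ring. It judged that the phenyl group on C6 would not discriminate between the paths. The forecaster expected that the Z-alkene path would have the lower barrier, and it guessed a definite size for the gap.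

For the energies, unless something else is named, an energy here is an electronic energy at ωB97M-V/def2-TZVP on geometries from B3LYP-D3(BJ)/def2-SVP in the gas phase, and a barrier is counted from the reactant at its lowest located minimum. The blind forecast that the Z-alkene path would have the lower barrier holds: the barrier in electronic energy above the reactant at its lowest located minimum at ωB97M-V/def2-TZVP//B3LYP-D3(BJ)/def2-SVP in the gas phase on the E-alkene path, 34.0 kcal/mol, is higher than that on the Z-alkene path, 26.9 kcal/mol. On the size of the gap, the blind forecast of 3.0 kcal/mol for the gap by which the Z-alkene path would lie below the other, both barriers taken in electronic energy above the reactant at its lowest located minimum at ωB97M-V/def2-TZVP//B3LYP-D3(BJ)/def2-SVP in the gas phase, came out 4.1 kcal/mol too small.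

How do the two paths stand against each other? The barrier in electronic energy above the reactant at its lowest located minimum at ωB97M-V/def2-TZVP//B3LYP-D3(BJ)/def2-SVP in the gas phase of the E-alkene path lies 7.1 kcal/mol above that of the Z-alkene path. The Z-alkene path is favoured over the E-alkene path, of the paths computed.

Now go to the transition states themselves, and fix the terms for what comes next: by bond order is meant the Wiberg bond order in the IAO basis, by charge the IAO charge, at B3LYP-D3(BJ)/def2-SVP. How far has the ring opened at each saddle point? Look at the breaking bond. C3-C2 at the E-alkene transition state, 2.17 Å, is longer than that bond at the Z-alkene transition state, 2.12 Å. The transition state is late in both paths.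

Do the charges set the paths apart? Compare the carbonyl carbon and the carbon holding the bromine. The two paths are about the same in the charge on C3 and the charge on C2, all at the transition state.

Now set each product beside the ring it comes from. The reaction energy in electronic energy between the separate, relaxed molecules of the two sides at ωB97M-V/def2-TZVP//B3LYP-D3(BJ)/def2-SVP in the gas phase on the Z-alkene path, 3.4 kcal/mol, is higher than that on the E-alkene path, 1.1 kcal/mol.

And the two barriers from the geometry calculation itself? The barrier in electronic energy above the reactant at its lowest located minimum at B3LYP-D3(BJ)/def2-SVP in the gas phase on the E-alkene path, 31.8 kcal/mol, is higher than that on the Z-alkene path, 24.3 kcal/mol.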